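`[H]/N=C1/[C-:1](C)[CH2:6][N+:9]1=[CH2:5]`

C6-N9 has to break and C1-C6 has to rise to a double bond in `[H]/N=C1/[C-:1](C)[CH2:6][N+:9]1=[CH2:5]>>[H]/N=C(/[C:1](C)=[CH2:6])[N:9]=[CH2:5]`. A class here gathers steps in which the same bonds change; in this step a carbon-nitrogen bond breaks and a carbon-carbon single bond becomes a double bond; its fellow members are steps that start from one molecule, from a public data set, recomputed here. Membership goes by the changing bonds and by which of them share an atom, not by what else the molecule bears; the largest member has 10 non-hydrogen atoms. The reactant is a four-membered ring of C1, C6, N9 and one unlabelled carbon, and it carries two formal charges of opposite sign. C1 is the negative centre: it bears a methyl group and is bonded to C6 and to the unlabelled ring carbon. C6 is a methylene group that links C1 to N9. N9 is the positive centre: besides C6 and the unlabelled ring carbon, it holds C5, a terminal methylene group joined to it by a double bond. The unlabelled ring carbon lies between C1 and N9 and carries an exocyclic double bond to a nitrogen that bears one hydrogen. The product is an open chain with no formal charges. Its new carbon-carbon double bond makes C6 a terminal methylene group on C1, which keeps its methyl group. N9 now has two neighbours, C5 and the unlabelled carbon. Gas phase, electronic energies, barriers from the minimum at the reactant end of the path; the geometries come from B3LYP-D3(BJ)/def2-SVP. At B3LYP/def2-SVP this step's barrier is 14.0 kcal/mol, at B3LYP-D3(BJ)/def2-SVP 13.8 kcal/mol: a move by -0.2 kcal/mol. Eight of ten of the 87 steps of its class computed alike show a move between -0.1 kcal/mol and +0.5 kcal/mol, with a median of +0.2 kcal/mol: this step lies under the lower end of that span. In the median the class hardly moves, by +0.2 kcal/mol: what matters is the allowance; take the barrier at B3LYP/def2-SVP of a next step computed alike and add the median of its class; the barrier at B3LYP-D3(BJ)/def2-SVP should lie within 0.3 kcal/mol of that: the sum lay that near in eight of ten or more of the steps counted. Taken as it is, this step's barrier at B3LYP/def2-SVP misses the one at B3LYP-D3(BJ)/def2-SVP by 0.2 kcal/mol; the sum with the median, 14.2 kcal/mol, is 0.4 kcal/mol off, outside the allowance; on this step the median added makes the miss larger, not smaller. This step is itself among the 87 steps counted.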